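The question is which way round `FC(F)C#[N+][S-]` adds across the ring double bond of `COC1=CCCC1=O`, and what goes with the barrier of each orientation.

Both paths start from the same two molecules, `FC(F)[C:7]#[N+:9][S-:2]` and `CO[C:5]1=[CH:3]CCC1=O`. In the sulfur compound a chain runs from C7 through N9 to S2, with a difluoromethyl group on C7, a formal positive charge on N9 and a formal negative charge on S2. In the ketone the double bond joins C5, which carries the methoxy group and stands next to the carbonyl carbon, to C3, which carries a hydrogen. Two bonds form on each path. On both, C7-N9 drops to a double bond and C5-C3 drops to a single bond. N9 takes no new partner on either path and stays between C7 and S2 in the new ring.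

The fork lies in the pairing of the ends. On path 1, C7-C5 forms and S2-C3 forms, giving `CO[C@:5]12C(=O)CC[C@H:3]1[S:2][N:9]=[C:7]2C(F)F`. There C5 holds its oxygen and three carbons, and C3 holds the sulfur. On path 2, C7-C3 forms and S2-C5 forms, giving `CO[C@:5]12[S:2][N:9]=[C:7](C(F)F)[C@H:3]1CCC2=O`. There C5 holds both oxygen and sulfur, and C3 is bonded to C7. How far have the new bonds come at each transition state? How is charge spread over the reacting atoms there? And how high is each barrier?

For what comes next, by bond order is meant the Wiberg bond order in the IAO basis, by charge the IAO charge, at B3LYP-D3(BJ)/def2-SVP. Along the two routes, the transition state is early in both paths.

On path 1, C7 meets C5 and S2 meets C3. On average the two forming bonds stand at 32% of their change in bond order at the transition state of path 1, and the optimised structure has a synchronicity of 0.80 at the transition state of path 1. In the chain the charges are 0.03 e on C7 at the transition state of path 1 and 0.13 e on S2. The two ring carbons carry 0.13 e on C5 and -0.14 e on C3.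

On path 2 the pairing is crossed, with C7 meeting C3 and S2 meeting C5. On average the two forming bonds stand at 16% of their change in bond order at the transition state of path 2, and the optimised structure has a synchronicity of 0.58 at the transition state of path 2. In the chain the charges are 0.05 e on C7 at the transition state of path 2 and -0.01 e on S2. The two ring carbons carry -0.18 e on C3 and 0.16 e on C5.

Now the heights, both taken from one common zero. Unless something else is named, an energy here is an electronic energy at ωB97M-V/def2-TZVP on geometries from B3LYP-D3(BJ)/def2-SVP in the gas phase, and a barrier is counted from the separated molecules. Set side by side in the calculation, going from path 1 to path 2 lowers the barrier in electronic energy above the separated molecules at ωB97M-V/def2-TZVP//B3LYP-D3(BJ)/def2-SVP in the gas phase by 4.8 kcal/mol, from 8.1 kcal/mol to 3.3 kcal/mol. As the verdict, path 2 is favoured over path 1, of the paths computed. Beside this stands a second comparison: the barrier in electronic energy above the separated molecules at B3LYP-D3(BJ)/def2-SVP in the gas phase on path 2, -5.2 kcal/mol, is lower than that on path 1, 2.1 kcal/mol. For the two products, the reaction energy in electronic energy between the separate, relaxed molecules of the two sides at ωB97M-V/def2-TZVP//B3LYP-D3(BJ)/def2-SVP in the gas phase on path 2, -55.2 kcal/mol, is lower than that on path 1, -48.9 kcal/mol.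

What sets the two transition states apart? Begin with the forming bonds and how far they have come. The mean share of their change in bond order that the two forming bonds have made at the transition state of path 1, 32%, is larger than that at the transition state of path 2, 16%. And how evenly do the two bonds come on each path? The synchronicity at the transition state of path 2, 0.58, is smaller than that at the transition state of path 1, 0.80. Then the sulfur atom, which ends up on a different ring carbon on each path. The charge on S2 at the transition state of path 2, -0.01 e, is more negative than that at the transition state of path 1, 0.13 e.

Does the charge on S2 at the transition state go along with the barrier in this pair?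

In this pair the lower barrier in electronic energy above the separated molecules at ωB97M-V/def2-TZVP//B3LYP-D3(BJ)/def2-SVP in the gas phase goes with the more negative charge on S2 at the transition state.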